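Which bonds change in this step, and what can be said of its barrier? The groups at the reacting atoms can be read off the drawing: `C[CH2:5][OH:4].C[C:9](c1cc(F)cc(F)c1)=[O:8]>>C[CH:5]=[O:4].C[C@H:9](c1cc(F)cc(F)c1)[OH:8]`. As drawn, from left to right, this step is an uncatalysed transfer of two hydrogens from an alcohol to a carbonyl group. The alcohol `C[CH2:5][OH:4]` is ethanol: C5 bears a methyl group, O4 and H5, and O4 bears H4. The carbonyl partner `C[C:9](=[O:8])c1cc(F)cc(F)c1` is a ketone: C9 bears a methyl group, the double-bonded O8 and a benzene ring with two fluorine atoms, each meta to the ring carbon joined to C9. The H5-C5 bond breaks and H5 passes to C9, where the H5-C9 bond forms. The O4-H4 bond breaks and H4 passes to O8, where the H4-O8 bond forms. C5-O4 rises to a double bond. This gives acetaldehyde, `C[CH:5]=[O:4]`. C9-O8 drops to a single bond. This gives the alcohol `C[C@@H:9]([OH:8])c1cc(F)cc(F)c1`, in which C9 bears four different groups: the methyl group, the ring, the former H5 and the hydroxy oxygen O8. The drawing gives one configuration at C9. Every barrier here is an electronic energy at B3LYP-D3(BJ)/def2-SVP; no structure was relaxed in a solvent model: each such model acts on the gas-phase geometries as they are; each barrier stands above the separated molecules. For this step the calculation gives a barrier of 24.0 kcal/mol in a conductor-like polarizable continuum model of acetonitrile and of 23.5 kcal/mol in the SMD (solvation model based on density) continuum model of acetonitrile: a change of -0.5 kcal/mol. With 249 steps of this class counted, a median shift of -0.8 kcal/mol is found, and a span of -1.0 kcal/mol to -0.5 kcal/mol for eight of ten; this step belongs to those counted and lies at the upper edge of that span. With a further step of the class in view, the barrier in the SMD model of acetonitrile is estimated as the one in the conductor-like model of acetonitrile less 0.8 kcal/mol, plus or minus 0.3 kcal/mol (so far does the span reach from its median); the margin takes up the spread of the shift: how near a continuum model comes to a real solvent is another matter. Worked through for this step, 24.0 kcal/mol less 0.8 kcal/mol equals 23.2 kcal/mol, beside 23.5 kcal/mol computed in the SMD model of acetonitrile, a distance of 0.3 kcal/mol, inside the margin; had nothing been taken off, 0.5 kcal/mol would lie between the two. On the same geometries the more reliable ωB97M-V/def2-TZVP puts this step's gas-phase barrier 8.2 kcal/mol higher than B3LYP-D3(BJ)/def2-SVP does.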